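The question is which bonds have to be made and broken in `Cl[C:8]([CH:10]=[C:4]=[O:2])=[O:7].COc1ccccc1[C:6](C)=[O:9]>>COc1ccccc1[C@@:6]1(C)[O:7][C:8](Cl)=[CH:10][C:4](=[O:2])[O:9]1`, and between which labelled atoms.

The step drawn here, read from left to right, is a [4+2] cycloaddition of an alpha-oxoketene with a carbonyl compound to a 1,3-dioxin-4-one.

O7-C6 and C4-O9 are the two bonds to be made. Each of them is a new single bond, and each joins one oxygen of one partner to a carbon of the other. On the breaking side the drawing shows no atom leaving its partner outright: C6-O9 drops to a single bond, O7-C8 drops to a single bond, and C10-C4 drops to a single bond. C8-C10, drawn single on the left, rises to a double bond.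

The first partner, `[O:2]=[C:4]=[CH:10][C:8](=[O:7])Cl`, is a ketene whose chain runs from C10 through C4 to O2. C10 bears a hydrogen and the acid chloride carbon C8, and C8 carries chlorine and O7. The second partner, `COc1ccccc1[C:6](C)=[O:9]`, is ortho-methoxyacetophenone: its ketone carbon C6 bears a methyl group, the aryl ring with its methoxy group next to the point of attachment, and O9.

The product `COc1ccccc1[C@:6]1(C)[O:9][C:4](=[O:2])[CH:10]=[C:8](Cl)[O:7]1` is a six-membered ring of two oxygens and four carbons. In it, C6 is an acetal-type carbon, bonded to O7 and O9 beside its methyl and aryl groups, and it is drawn as a stereocentre of one configuration. C4 is an ester carbonyl carbon with O2 outside the ring. C8 is an alkene carbon bearing chlorine and O7, and C10 is its alkene partner, bearing hydrogen.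

Both levels are run on one set of geometries, from B3LYP-D3(BJ)/def2-SVP; reaction energies are differences between the separate, relaxed molecules of the two sides; electronic energies in the gas phase are used throughout.

At B3LYP/def2-SVP this step's reaction energy is -8.4 kcal/mol; at B3LYP-D3(BJ)/def2-SVP it is -17.1 kcal/mol; the shift is -8.7 kcal/mol.

For this class (473 counted steps), shifts run from -7.6 kcal/mol to -4.3 kcal/mol in eight cases of ten, with a median of -6.1 kcal/mol; this step is among those counted and lies under that span.

As to a further step of the class, take 6.1 kcal/mol off the value at B3LYP/def2-SVP, and the result estimates that step's reaction energy at B3LYP-D3(BJ)/def2-SVP; 1.8 kcal/mol is the margin, as far as that span reaches from the median; it is the shift's spread that the margin measures: how near either level comes to the true value is another matter.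

Applied to this step, the rule turns -8.4 kcal/mol into -14.5 kcal/mol (less 6.1 kcal/mol), where B3LYP-D3(BJ)/def2-SVP gives -17.1 kcal/mol, a gap of 2.6 kcal/mol, outside the margin.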